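`CC(=O)/[CH:7]=[N+:6](/C)[O-:1].[CH:9]#[CH:2]>>CC(=O)[C@@H:7]1[N:6](C)[O:1][CH:2]=[CH:9]1`

`C/[CH:7]=[N+:6](/C)[O-:1].[CH:9]#[CH:2]>>C[C@@H:7]1[N:6](C)[O:1][CH:2]=[CH:9]1`

The two reactions drawn here belong to one class: read from left to right, each is a 1,3-dipolar cycloaddition of a nitrone to an alkyne.

The single change between the two structures is the group on C7: an acetyl group in the acetyl member, a methyl group in the methyl member. C7 is itself a reacting atom, one that gains a bond, and the varied group is attached directly to it. In each member the nitrone has C7 doubly bonded to N6, which bears a methyl group and O1; N6 carries the formal positive charge and O1 the formal negative one. The alkyne is ethyne in both, with C9 triply bonded to C2. Two bonds form in each reaction: C7-C9 and O1-C2. C7-N6 drops to a single bond, and C9-C2 drops to a double bond. Each product is a neutral five-membered ring running O1, N6, C7, C9, C2, with a methyl group on N6 and the varied group on C7.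

Each structure is the one optimised at B3LYP-D3(BJ)/def2-SVP, whatever the level of its energy; for either member a barrier is the height above the separated molecules; gaps of 1.0 kcal/mol or less are left uncalled; electronic energy and the gas phase apply to every barrier here.

The acetyl member comes to a barrier of 8.6 kcal/mol at B3LYP-D3(BJ)/def2-SVP, the methyl member to one of 9.6 kcal/mol: the two lie 1.0 kcal/mol apart, too close to call.

The acetyl member's barrier stands at 12.3 kcal/mol and the methyl member's at 14.1 kcal/mol at B3LYP-D3(BJ)/def2-TZVP: the acetyl member has the lower barrier, by 1.8 kcal/mol.

With the change of level the acetyl member's barrier moves by +3.7 kcal/mol and the methyl member's by +4.5 kcal/mol; the gap between the two, counted as the methyl member's barrier less the acetyl member's, changes from +1.0 kcal/mol to +1.8 kcal/mol, by 0.8 kcal/mol.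

Among 438 counted pairs that 420 reactions of the class form, a gap moves by 0.4 kcal/mol in the median where a barrier moves by 4.9 kcal/mol (sizes alone), and by 0.8 kcal/mol or less in eight pairs of ten; of the 285 pairs whose gap is called at B3LYP-D3(BJ)/def2-SVP, the order at B3LYP-D3(BJ)/def2-TZVP is the same in 253, the reverse in none and too close to call in 32; this pair is among those counted.

If a further pair of this class is in question, the gap at B3LYP-D3(BJ)/def2-SVP carries over to B3LYP-D3(BJ)/def2-TZVP as it is, within 0.8 kcal/mol in eight cases of ten; against a gap's 0.4 kcal/mol, a barrier's own median move is 4.9 kcal/mol: twice as much or more; none of these numbers says how accurate either level is.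

Here the gap moves by 0.8 kcal/mol, which is within the allowance of 0.8 kcal/mol; the order of the two is too close to call at B3LYP-D3(BJ)/def2-SVP and called at B3LYP-D3(BJ)/def2-TZVP, with the acetyl member the lower.

How often such an estimate holds was counted on some computed cases of the class; for further cases it may hold less often.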